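In `FC(F)(F)[C:9](=[CH2:4])[N-:2][N+:5]#[C:7]c1ccco1>>FC(F)(F)[C:9]1=[N:2][N:5]=[C:7](c2ccco2)[CH2:4]1`, how much of the new ring bond is in place at the transition state?

Read the left side from one end to the other. A methylene end, C4, is double-bonded to C9. C9 carries the trifluoromethyl group and is joined to N2, which bears the formal negative charge. N2 is joined to N5, which bears the formal positive charge, and N5 is triple-bonded to C7. C7 carries the furan ring. That makes an open chain of five atoms with a carbon at each end. The right side shows a five-membered ring with two nitrogens and three carbons, and the formal charges are gone.

The step drawn here, read from left to right, is a 1,5-electrocyclisation of an N-vinyl nitrile imine.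

As drawn, one bond forms, C7-C4, and none breaks. The drawing also asks for changes along the chain. N2-C9 rises to a double bond. C9-C4 drops to a single bond. C7-N5 goes from triple on the left to double on the right. The trifluoromethyl group stands on C9, right beside C4, and the furan ring stands on C7 itself.

That leaves plain questions for a chemist holding this drawing. How close do the two end carbons come at the top of the climb? How far have the bonds along the chain moved by then? Does charge gather on either end carbon? Does the ring close in a single run, and what does it cost?

The optimised saddle point has a C7-C4 distance of 2.34 Å at the transition state, and the path closes with a C7-C4 distance of 1.51 Å at the product end of the path.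

By bond order is meant the Wiberg bond order in the IAO basis, by charge the IAO charge, at B3LYP-D3(BJ)/def2-SVP.

The new bond stands with C7-C4 with a bond order of 0.34 at the transition state, and C7-C4 stands at 28% of its change in bond order. Along the chain, the calculation has N2-C9 with a bond order of 1.34, C9-C4 with a bond order of 1.52 and C7-N5 with a bond order of 1.89. The link between the two nitrogens, drawn single on both sides, appears as N2-N5 with a bond order of 1.38. Placed on the line from open chain to ring, the transition state is early.

Now the end carbons and their charge. The chain starts with C4 with a charge of -0.34 e at the reactant end of the path and C7 with a charge of 0.00 e. The saddle point carries C4 with a charge of -0.34 e at the transition state and C7 with a charge of 0.03 e.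

As for the course of the ring closure, the path runs in one stage.

What does the closure cost? The setting, unless another is named: electronic energy, ωB97M-V/def2-TZVP//B3LYP-D3(BJ)/def2-SVP, the gas phase, with a barrier measured from the reactant at its lowest located minimum. In the calculation, the climb comes out as a barrier of 13.8 kcal/mol above the reactant at its lowest located minimum, in electronic energy at ωB97M-V/def2-TZVP//B3LYP-D3(BJ)/def2-SVP in the gas phase.

And where does the step end? The computed balance for the ring closure is a reaction energy that comes to -48.9 kcal/mol between the reactant and the product, each at its lowest located minimum, in electronic energy at ωB97M-V/def2-TZVP//B3LYP-D3(BJ)/def2-SVP in the gas phase.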